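`C[C:9](=O)[C@:8]1(C)[CH:5]=[CH:1][C:3]([N+](=O)[O-])=[CH:6]1`

The acetyl group and a methyl group both stand on C8, the one saturated carbon of a five-membered ring of carbon atoms. The acetyl group is attached to C8 through its carbonyl carbon C9. The ring neighbour C5 carries hydrogen and is double-bonded to C1, and the nitro group stands on C3, which is double-bonded to C6. The reaction as drawn is `C[C:9](=O)[C@:8]1(C)[CH:5]=[CH:1][C:3]([N+](=O)[O-])=[CH:6]1>>C[C:9](=O)[C@H:5]1[C:8](C)=[CH:6][C:3]([N+](=O)[O-])=[CH:1]1`. The C9-C8 bond breaks and the new bond C9-C5 forms. C5 becomes the saturated ring carbon, with hydrogen and the acetyl group, and C8 becomes an alkene carbon that keeps its methyl group.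

The step drawn here, read from left to right, is a [1,5]-sigmatropic shift of an acyl group around a cyclopentadiene ring.

One would expect the carbonyl group to interact with the ring in a structure where C9 would bridge C8 and C5, and that should make the migration cheaper than a plain alkyl shift. The nitro group on C3 should accept some of the delocalised charge and modestly assist the migration. The forecaster reasoned that the flattening of C8 would also pull the barrier down. For the reaction energy the forecaster reasoned that a methyl group on a double-bond carbon would give a more substituted alkene, and that the acetyl group would gain by moving from a quaternary carbon to a tertiary one. The nitro group was thought to stay conjugated in either isomer. The product should therefore lie below the reactant.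

Unless the sentence names something else, read every energy as electronic energy at ωB97M-V/def2-TZVP on geometries from B3LYP-D3(BJ)/def2-SVP in the gas phase and every barrier as measured from the reactant at its lowest located minimum. The calculation finds a 20.3 kcal/mol barrier in electronic energy above the reactant at its lowest located minimum at ωB97M-V/def2-TZVP//B3LYP-D3(BJ)/def2-SVP in the gas phase. As to the climb itself, the blind forecast of 23.0 kcal/mol for the barrier in electronic energy above the reactant at its lowest located minimum at ωB97M-V/def2-TZVP//B3LYP-D3(BJ)/def2-SVP in the gas phase was 2.7 kcal/mol too high.

The next kind of energy carries the zero-point term, and here the saddle point stands at a 19.4 kcal/mol barrier in electronic energy with zero-point energy above the reactant at its lowest located minimum at ωB97M-V/def2-TZVP//B3LYP-D3(BJ)/def2-SVP in the gas phase. Enthalpy comes out as a 19.2 kcal/mol barrier in enthalpy above the reactant at its lowest located minimum at ωB97M-V/def2-TZVP//B3LYP-D3(BJ)/def2-SVP in the gas phase. At B3LYP-D3(BJ)/def2-SVP in the gas phase, enthalpy in place of electronic energy lowers the barrier, counted from the reactant at its lowest located minimum, by 1.1 kcal/mol. Free energy in the harmonic treatment brings a 20.1 kcal/mol barrier in free energy (harmonic, 1 atm) above the reactant at its lowest located minimum at ωB97M-V/def2-TZVP//B3LYP-D3(BJ)/def2-SVP in the gas phase.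

The treatment of low modes after Grimme gives each vibration an entropy between that of a harmonic oscillator and that of a free rotor, closer to the rotor the softer the vibration, while zero-point energy and enthalpy stay harmonic. With that treatment the step has a 19.7 kcal/mol barrier in free energy (low modes after Grimme, 1 atm) above the reactant at its lowest located minimum at ωB97M-V/def2-TZVP//B3LYP-D3(BJ)/def2-SVP in the gas phase. The other standard state brings a 20.1 kcal/mol barrier in free energy (harmonic, 1 M) above the reactant at its lowest located minimum at ωB97M-V/def2-TZVP//B3LYP-D3(BJ)/def2-SVP in the gas phase and a 19.7 kcal/mol barrier in free energy (low modes after Grimme, 1 M) above the reactant at its lowest located minimum at ωB97M-V/def2-TZVP//B3LYP-D3(BJ)/def2-SVP in the gas phase.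

The count can also begin elsewhere, and from the end of the path itself the step has a 20.3 kcal/mol barrier in electronic energy above the minimum at the reactant end of the path at ωB97M-V/def2-TZVP//B3LYP-D3(BJ)/def2-SVP in the gas phase.

The step leads to the product isomer. The path shows a reaction energy of -3.1 kcal/mol in electronic energy between the minima at the two ends of the path at B3LYP-D3(BJ)/def2-SVP in the gas phase. The same path has a reaction energy of -2.5 kcal/mol in electronic energy between the minima at the two ends of the path at ωB97M-V/def2-TZVP//B3LYP-D3(BJ)/def2-SVP in the gas phase. The two isomers show a reaction energy of -2.6 kcal/mol in electronic energy between the reactant and the product, each at its lowest located minimum at ωB97M-V/def2-TZVP//B3LYP-D3(BJ)/def2-SVP in the gas phase. The blind forecast of -4.0 kcal/mol for the reaction energy in electronic energy between the reactant and the product, each at its lowest located minimum at ωB97M-V/def2-TZVP//B3LYP-D3(BJ)/def2-SVP in the gas phase was 1.4 kcal/mol too low, which counts as a hit.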